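`[O-][N+:1]([O-])=[C:5](c1ccccc1F)c1ccccc1F.[CH2:9]=[O:7]`

C5 is the carbon to watch: it carries two fluorophenyl rings, each with its fluorine on the ring carbon next to the one bonded to C5, and it has a double bond to N1. N1 carries a formal plus charge, and its two oxygens each carry a formal minus. In the partner, C9 has two hydrogens and a double bond to O7. Written out with labels: `[O-][N+:1]([O-])=[C:5](c1ccccc1F)c1ccccc1F.[CH2:9]=[O:7]>>O=[N+:1]([O-])[C:5](c1ccccc1F)(c1ccccc1F)[CH2:9][O-:7]`. The step drawn here, read from left to right, is an addition of a nitronate to an aldehyde, the carbon-carbon step of the Henry reaction. Reading across, C5-C9 forms, C5-N1 drops to a single bond, C9-O7 drops to a single bond and the bond from N1 to one of its oxygens rises to a double bond, and a formal minus charge ends up on O7.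

What I need to keep straight: how high is the barrier at this one saddle point? Which kind of energy does each number belong to? From which zero is it counted? And where does the step land?

For these notes, the setting, unless another is named: electronic energy, ωB97M-V/def2-TZVP//B3LYP-D3(BJ)/ma-def2-SVP (with p functions on hydrogen), a conductor-like polarizable continuum model of dimethyl sulfoxide, with a barrier measured from the separated molecules; the geometries were optimised in that medium too. In the calculation the saddle point sits at a 2.8 kcal/mol barrier in electronic energy above the separated molecules at ωB97M-V/def2-TZVP//B3LYP-D3(BJ)/ma-def2-SVP (with p functions on hydrogen) in a conductor-like polarizable continuum model of dimethyl sulfoxide. Next rung, zero-point energy: the step has a 5.5 kcal/mol barrier in electronic energy with zero-point energy above the separated molecules at ωB97M-V/def2-TZVP//B3LYP-D3(BJ)/ma-def2-SVP (with p functions on hydrogen) in a conductor-like polarizable continuum model of dimethyl sulfoxide. Moving on to enthalpy, the count becomes a 4.3 kcal/mol barrier in enthalpy above the separated molecules at ωB97M-V/def2-TZVP//B3LYP-D3(BJ)/ma-def2-SVP (with p functions on hydrogen) in a conductor-like polarizable continuum model of dimethyl sulfoxide. The harmonic free energy comes next, with a 17.6 kcal/mol barrier in free energy (harmonic, 1 atm) above the separated molecules at ωB97M-V/def2-TZVP//B3LYP-D3(BJ)/ma-def2-SVP (with p functions on hydrogen) in a conductor-like polarizable continuum model of dimethyl sulfoxide. Swapping the treatment of low modes gives a 17.5 kcal/mol barrier in free energy (low modes after Grimme, 1 atm) above the separated molecules at ωB97M-V/def2-TZVP//B3LYP-D3(BJ)/ma-def2-SVP (with p functions on hydrogen) in a conductor-like polarizable continuum model of dimethyl sulfoxide.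

The standard state of a free energy for dissolved molecules is the fixed reference concentration or pressure assigned to each species. Back with the harmonic treatment, the change of standard state brings a 15.7 kcal/mol barrier in free energy (harmonic, 1 M) above the separated molecules at ωB97M-V/def2-TZVP//B3LYP-D3(BJ)/ma-def2-SVP (with p functions on hydrogen) in a conductor-like polarizable continuum model of dimethyl sulfoxide. With Grimme's low modes on that standard state, the saddle point stands at a 15.6 kcal/mol barrier in free energy (low modes after Grimme, 1 M) above the separated molecules at ωB97M-V/def2-TZVP//B3LYP-D3(BJ)/ma-def2-SVP (with p functions on hydrogen) in a conductor-like polarizable continuum model of dimethyl sulfoxide.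

So far every count has started from the separated molecules. Two partners offer a second zero, the complex that they form. How far apart do the two zeros lie? Counted from the complex of the two partners the barrier in electronic energy at B3LYP-D3(BJ)/ma-def2-SVP (with p functions on hydrogen) in a conductor-like polarizable continuum model of dimethyl sulfoxide is 4.5 kcal/mol higher than counted from the separated molecules. The depth of the complex is no sharp number here: in a double-zeta basis close partners borrow each other's basis functions, and that lowers both the complex and the transition state by a few kcal/mol against the separated molecules. Now back to the setting of these notes, with the complex as the zero. Here the climb is a 6.9 kcal/mol barrier in electronic energy above the complex of the two partners at ωB97M-V/def2-TZVP//B3LYP-D3(BJ)/ma-def2-SVP (with p functions on hydrogen) in a conductor-like polarizable continuum model of dimethyl sulfoxide. For the free energy with Grimme's low modes, the climb comes to a 9.9 kcal/mol barrier in free energy (low modes after Grimme, 1 M) above the complex of the two partners at ωB97M-V/def2-TZVP//B3LYP-D3(BJ)/ma-def2-SVP (with p functions on hydrogen) in a conductor-like polarizable continuum model of dimethyl sulfoxide.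

Where does the step land? The path has a reaction energy that comes to 3.9 kcal/mol in electronic energy between the minima at the two ends of the path at ωB97M-V/def2-TZVP//B3LYP-D3(BJ)/ma-def2-SVP (with p functions on hydrogen) in a conductor-like polarizable continuum model of dimethyl sulfoxide. It also has a reaction energy that comes to 7.5 kcal/mol in electronic energy between the minima at the two ends of the path at B3LYP-D3(BJ)/ma-def2-SVP (with p functions on hydrogen) in a conductor-like polarizable continuum model of dimethyl sulfoxide.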